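The bonds to be made and broken are read from the labelled reaction `C/[N:2]=[N+:6](\C)[N-:4]C(=O)C(F)(F)F.COC[C:3]#[CH:1]>>COC[C:3]1=[CH:1][N:2](C)[N:6](C)[N:4]1C(=O)C(F)(F)F`. The step drawn here, read from left to right, is a 1,3-dipolar cycloaddition of an azimine to an alkyne. Two bonds form: N2-C1 and N4-C3. No bond breaks outright. N2-N6 drops to a single bond, and C1-C3 drops to a double bond. The azimine `C/[N:2]=[N+:6](\C)[N-:4]C(=O)C(F)(F)F` is an open chain of three nitrogen atoms. N2, at one end of the chain, carries a methyl group and is joined by a double bond to N6, the middle atom, which carries a second methyl group and a formal positive charge. N4, at the other end, is joined to N6 by a single bond, carries a formal negative charge and bears a trifluoroacetyl group, whose carbonyl carbon is attached to N4 and also carries a trifluoromethyl group. The alkyne `[CH:1]#[C:3]COC` has its triple bond between C1 and C3. C1 is the terminal carbon and carries one hydrogen. C3 carries a methoxymethyl group, a methylene unit linked through oxygen to a methyl group. The two ends of the nitrogen chain meet the two ends of the triple bond: N2 meets C1, and N4 meets C3. At the transition state the reacting atoms form a ring of five atoms. The product `COC[C:3]1=[CH:1][N:2](C)[N:6](C)[N:4]1C(=O)C(F)(F)F` contains a new five-membered ring of two carbon and three nitrogen atoms, with C1 bearing its hydrogen, C3 the methoxymethyl group, N2 and N6 one methyl group each, and N4 the trifluoroacetyl group; it has no formal charges. Both barriers are electronic energies in the gas phase, counted from the separated molecules, on geometries from B3LYP-D3(BJ)/def2-SVP. The barrier of this step: 3.5 kcal/mol at B3LYP-D3(BJ)/def2-SVP; 9.6 kcal/mol at B3LYP-D3(BJ)/def2-TZVP; the move, +6.1 kcal/mol. Its class, 255 steps computed alike, has a median of +5.2 kcal/mol for that change, with eight of ten from +3.7 kcal/mol to +6.3 kcal/mol: this step lies inside that span. Add the class's median to a barrier at B3LYP-D3(BJ)/def2-SVP: in eight of ten or more of these steps the sum lay within 1.5 kcal/mol of the barrier at B3LYP-D3(BJ)/def2-TZVP; on a next step of the class allow for as much. Held against this step: the sum, 8.7 kcal/mol, lies 0.9 kcal/mol from the barrier at B3LYP-D3(BJ)/def2-TZVP, 9.6 kcal/mol: inside the allowance.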